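A: Every bond stays in place on both sides of this step, and a single drawing serves for start and end: `c12o[c:1](C(=O)OCC)[c:3](c2c(CNC(C)=[O:5])c(OC(=O)C)cc1)[NH:4][C:7](C)=[O:6]`.
B: I see a benzofuran core with an ethyl ester on C1 and an acetamide on C3 through N4. The benzene ring carries an acetoxy group and, beside the ring fusion, a methylene bearing another acetamide, whose carbonyl oxygen is O5.
A: The motion is a turn about the bond from carbon to nitrogen of an N-aryl amide. The acetyl group swings with C7 and O6, while H4 and C3 remain on N4.
B: The drawing leaves questions. How far does C7-N4 stretch at the top, does N4 stay flat, does C3-N4 hold still, does H4 keep O5 within reach, and how tall is the barrier?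
A: The neural network potential OrbMol v2 yielded the structures and energies. Begin with the carbonyl. The side of O6 is held by C3 in the form it leaves and by H4 in the form it reaches.
B: And the angles along the way? The torsion angle O6-C7-N4-H4 passes from about 165° through 60° at the transition state to about 10°. The dihedral angle O6-C7-N4-C3 moves from about 0° through -83° at the saddle to about -165°.
A: At the saddle point both groups on N4 lean toward O6, one on each face of the carbonyl plane. C7-N4 passes from 1.38 Å through 1.45 Å in the transition structure to 1.38 Å. C7-O6 is 1.21 Å in the form it leaves, 1.20 Å in the transition structure and 1.21 Å in the form it reaches.
B: What about the nitrogen? The angle sum at N4 is 359° in the form it leaves, about 350° at the saddle point and 359° in the form it reaches.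
A: Now the ring side. C3-N4 turns as well on the way. The twist about C3-N4 (zero when flat) is about 45° in the form it leaves, about 20° at the saddle and about 50° in the form it reaches. The distance H4···O5 is 2.1 Å in the form it leaves, 1.9 Å in the transition structure and 3.1 Å in the form it reaches.
B: Then the energies.
A: OrbMol v2 stands in for ωB97M-V in def2-TZVPD. Take the step as drawn. The scale is gas-phase electronic energy, from the starting form. The climb takes a barrier of 14.7 kcal/mol. The barrier belongs to a single starting conformer.
B: The step ends 5.6 kcal/mol above its start. From there the molecule faces a return barrier of 9.1 kcal/mol.
A: One caution belongs at the end. Only one of the two paths over the top was calculated.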